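`C[C:5](C)=[N+:2]=[N-:4].CCC[C:9](C)=[CH2:8]`

What does swapping the propyl group on C9 for a (methoxycarbonyl)methyl group do to the barrier of this cycloaddition?

Let us begin with the drawing, and take the propyl member as it is written: `C[C:5](C)=[N+:2]=[N-:4].CCC[C:9](C)=[CH2:8]>>CCC[C@:9]1(C)[N:4]=[N:2][C:5](C)(C)[CH2:8]1`. One partner is the diazo compound `C[C:5](C)=[N+:2]=[N-:4]`, whose carbon C5 carries two methyl groups and whose terminal nitrogen is N4. In the other partner, C8 is the methylene end of the alkene, and C9 carries a methyl group and the chain that varies. The (methoxycarbonyl)methyl member keeps the same diazo compound and brings the alkene `C=C(C)CC(=O)OC`.

Two bonds form, C5-C8 and N4-C9, and they close a five-membered ring. C5-N2 drops to a single bond, and so does C8-C9. The change therefore sits on C9, an atom that gains a bond. Both chains reach C9 through a methylene, and the ester group stands one carbon away from it.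

What could one say from the structures alone? The forecaster reasoned that the diazo compound would act as a nucleophilic dipole and that the empty orbital of the alkene should govern the reaction. It expected the propyl chain to do nothing to help that orbital. The forecaster argued that the ester would pull electron density out of the alkene and lower its empty orbital. It reasoned that the saturated carbon in between would weaken this effect. The forecaster expected the ester-bearing alkene to have the lower barrier, and it guessed a figure for the gap.

Unless something else is named, barriers are counted from the separated molecules and given in electronic energy, in the gas phase, at ωB97M-V/def2-TZVP//B3LYP-D3(BJ)/def2-SVP. On the direction of the effect: the blind forecast that the (methoxycarbonyl)methyl member would have the lower barrier holds: the barrier in electronic energy above the separated molecules at ωB97M-V/def2-TZVP//B3LYP-D3(BJ)/def2-SVP in the gas phase for the (methoxycarbonyl)methyl member, 11.6 kcal/mol, is lower than that for the propyl member, 13.3 kcal/mol. The blind forecast of 1.5 kcal/mol for the gap by which the (methoxycarbonyl)methyl member would lie below the other, both barriers taken in electronic energy above the separated molecules at ωB97M-V/def2-TZVP//B3LYP-D3(BJ)/def2-SVP in the gas phase, came out 0.2 kcal/mol too small, which counts as a hit. Stated from one member to the other, the barrier in electronic energy above the separated molecules at ωB97M-V/def2-TZVP//B3LYP-D3(BJ)/def2-SVP in the gas phase of the propyl member lies 1.7 kcal/mol above that of the (methoxycarbonyl)methyl member.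

Now we can look inside the two transition states. Bond orders are Wiberg bond orders in the IAO basis, at B3LYP-D3(BJ)/def2-SVP. The transition state is early in both members. Take N4-C9 at the atom that carries the chain, and then C5-C8: the two members are about the same in the mean share of their change in bond order that the two forming bonds have made, the share of its change in bond order that C5-C8 has made and the share of its change in bond order that N4-C9 has made, all at the transition state. Next we ask how evenly the two forming bonds change, and here the synchronicity at the transition state of the propyl member, 0.91, is larger than that at the transition state of the (methoxycarbonyl)methyl member, 0.85.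

Where does the step end? The reaction energy in electronic energy between the separate, relaxed molecules of the two sides at ωB97M-V/def2-TZVP//B3LYP-D3(BJ)/def2-SVP in the gas phase for the (methoxycarbonyl)methyl member, -45.1 kcal/mol, and that for the propyl member, -44.4 kcal/mol, are about the same. One pair of barriers remains: the barrier in electronic energy above the separated molecules at B3LYP-D3(BJ)/def2-SVP in the gas phase for the (methoxycarbonyl)methyl member, 7.3 kcal/mol, is lower than that for the propyl member, 10.4 kcal/mol.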